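Notes for later. The forecaster could see the structures, which bonds change and what was asked; it could see no number of the calculation. The step as drawn: `c1(-c2ccnc(n2)NC2CCCC2)c(-c2ccc(cc2)F)nn2c(c[c:6](cc21)[Cl:1])NC1CC1.c1cc[c:9](cc1)[O-:5]>>c1cc(-c2c3n(c(NC4CC4)c[c:6]([O:5][c:9]4ccccc4)c3)nc2-c2ccc(cc2)F)nc(n1)NC1CCCC1.[Cl-:1]`. The drawing shows an attack of an anionic nucleophile at an aromatic carbon that carries a halogen. The substrate carries Cl1 on C6, and the phenoxide carries O5 on C9. C6-O5 forms and C6-Cl1 breaks. Formal negative charge sits on O5 on the left and on Cl1 on the right.

The forecaster reasoned that charge pushed into the ring would collect on the two carbons flanking C6 and on the bridgehead nitrogen. It judged that nitrogen a poor acceptor. The forecaster thought the cyclopropylamino group would donate electrons into the same ring. It expected only indirect help from the pyrimidinyl and fluorophenyl groups. The forecaster concluded that C6 was poorly activated. It also expected phenoxide to be a soft, stabilized nucleophile and chloride to be only a moderate leaving group. With no strong acceptor, the forecaster expected no stable addition intermediate. It pictured one concerted event with a single transition state, in which the carbon-oxygen bond would be largely made and the carbon-chlorine bond clearly stretched. It expected the phenoxide to bind at one or both amine hydrogens. The forecaster reasoned that reaching C6 would mean giving up that binding in large part and would raise the barrier. It expected C6-Cl1 to stretch clearly and C6-O5 to be somewhat longer than the final bond.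

Now the calculation. Both energies and geometries were computed with a neural network potential named OrbMol v2. Counting starts at the partners' complex, in gas-phase electronic energy.

For the step itself the calculation shows a barrier of 19.5 kcal/mol. The blind forecast of 33.0 kcal/mol for the barrier lies 13.5 kcal/mol over the calculated value. The product side has a reaction energy of -18.4 kcal/mol between the path's two minima, where the products lie together as one complex. Only one starting conformer and arrangement of the partners was followed.

Bond orders next. Wiberg bond orders and charges are from GFN2-xTB. The two bonds on C6 come out with a C6-O5 bond order of 0.50 in the transition state and a C6-Cl1 bond order of 0.90. Beside them stands a C9-O5 bond order of 1.17. Between the partners, the substrate has taken up electron density at the transition state and the phenoxide has given up electron density at the saddle point.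

Then the lengths. On the oxygen side, the optimised structures give a C6-O5 separation of 1.37 Å at the path's product end and a C6-O5 distance of 1.77 Å at the saddle point. The guess of 1.80 Å for C6-O5 is 0.03 Å longer than the calculated value. The chlorine side has C6-Cl1 at 1.74 Å at the reactant end of the path beside C6-Cl1 measuring 1.79 Å at the saddle. The forecast of 2.10 Å for C6-Cl1 is 0.31 Å longer than the calculated value. The potential was fitted to ωB97M-V with def2-TZVPD. A fit to DFT on like steps lowered the energy of the saddle point by three tenths of a kcal/mol.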